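The question is which bonds change in the step `C[CH:8]1[CH2:9][NH:6][CH:4]1N>>C/[CH:8]=[CH:4]/N.[NH:6]=[CH2:9]`, and what barrier the calculation gives for it. C4 bears an amino group outside the ring and one hydrogen, and it is bonded to the ring nitrogen N6, which carries one hydrogen of its own. C8, the ring neighbour of C4, bears a methyl group and one hydrogen. C9 is a methylene carbon that links C8 to N6. The reactant `C[CH:8]1[CH2:9][NH:6][CH:4]1N` is therefore an azetidine, a saturated four-membered ring of three carbons and one nitrogen, neutral as drawn. The steps of its class are taken from two public data sets and computed anew: those in which the same pattern of bonds between the same elements forms, breaks and changes in order.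

The four ring bonds make up two opposite pairs. C8-C9 breaks and C4-N6 breaks, so the ring comes apart into two molecules. Of the remaining pair, C4-C8 rises to a double bond and C9-N6 rises to a double bond. At the saddle point the reacting atoms C4, C8, C9 and N6 form a ring of four atoms. The amino group and the methyl group take part in none of these changes: the bond from C4 to the amino nitrogen and the bond from C8 to the methyl carbon stand on both sides of the reaction, and no hydrogen passes from one atom to another. What is new in `C/[CH:8]=[CH:4]/N` is the carbon-carbon double bond, drawn trans, with the amino group on one alkene carbon and the methyl group on the other. What is new in `[NH:6]=[CH2:9]` is the carbon-nitrogen double bond, which joins a methylene end to a nitrogen bearing one hydrogen.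

The geometries come from B3LYP-D3(BJ)/def2-SVP; the barriers, electronic energies in the gas phase, count from the minimum at the reactant end of the path. The barrier of this step: 68.6 kcal/mol at M06-2X/def2-TZVP; 69.1 kcal/mol at ωB97M-V/def2-TZVP; the move, +0.5 kcal/mol. Among the 85 steps of its class computed alike the median move is +0.6 kcal/mol; between -0.3 kcal/mol and +1.7 kcal/mol lie eight of ten: this step lies inside that span. What to allow for on a next step of this class computed alike: 1.1 kcal/mol around the barrier at M06-2X/def2-TZVP with the class's median added, as in eight of ten or more of these steps. On this step itself 68.6 kcal/mol with the median added gives 69.2 kcal/mol, 0.1 kcal/mol from the 69.1 kcal/mol at ωB97M-V/def2-TZVP: within that allowance; without the median added the miss is 0.5 kcal/mol; this step is one of the 85 steps counted.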